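I start from the drawing and go straight to its bonds: `CN(C)c1ccc([C@@H]2C[C:3](=[O:4])c3cc(Br)cc(Br)c3N2)cc1.[IrH+:1]<-1<-2<-3<-4<-5([N:2](CC[NH2:6]5)S(=O)(c5ccc(C)cc5)=O)<-[cH]5[cH]1[cH]2[cH]3[cH-]45>>CN(C)c1ccc([C@@H]2C[C@H:3]([OH:4])c3cc(Br)cc(Br)c3N2)cc1.[Ir+:1]<-1<-2<-3<-45([NH:6]CC[N:2]5S(=O)(=O)c5ccc(C)cc5)<-[cH]5[cH]1[cH]4[cH-]3[cH]25`. In the drawing C3-H1 and O4-H6 form while Ir1-H1 and N6-H6 break. I read that as one event with a name. The step is the reduction of a carbonyl group by an iridium hydride and the amine bound beside it. What sits on the metal? At the start Ir1 bears cyclopentadienyl and a tosylated ethylenediamine. I also see H1 on Ir1 and H6 on N6. The origin of both energies and geometries is a neural network potential named OrbMol v2. Now the substrate. C3 carries O4 as a ketone and sits in a ring fused to a benzene ring with bromine on it. That ring also holds a nitrogen-hydrogen group, and the carbon beside it bears a dimethylaminophenyl group. The end drawing has an alcohol at C3, with one configuration fixed there. What is the total charge? The whole is neutral, as the charges drawn on the metal and on its ring cancel. Do the partners drift apart? At the start and at the end the two drawn molecules make up one complex. Which way does the aromatic ring on C3 sit against the ring on the metal? The aromatic ring on C3 faces the ring ligand of Ir1, and the opposite arrangement was not computed. How far has each hydrogen gone at the top of the path? The hydride still bridges metal and carbon at the saddle point, nearer to carbon, while the proton is on the move. Ir1-H1 is 1.57 Å in the first minimum and 1.81 Å in the transition state, and N6-H6 is 1.02 Å in the first minimum and 1.25 Å in the transition structure. At the transition state C3-H1 is 1.26 Å, in the second minimum 1.10 Å. The angle Ir1-H1-C3 measures 147° at the saddle. What happens to the carbonyl bond along the way? O4-C3 reads 1.32 Å at the saddle point, against 1.22 Å in the first minimum and 1.42 Å in the second minimum. And how far is H6 from O4 at that top? No length is given for O4-H6 at the saddle, where the method is less certain. O4-H6 is 0.96 Å in the second minimum. What do the nitrogens on Ir1 do along the path? Ir1-N6 is 2.08 Å at the saddle point, against 2.14 Å in the first minimum and 1.92 Å in the second minimum. In the first minimum Ir1-N2 is 2.08 Å, at the transition state 2.07 Å, in the second minimum 2.04 Å. I turn to the energies now. OrbMol v2 imitates ωB97M-V/def2-TZVPD; a small network trained at that level on like steps corrected its electronic energies. The electronic energies hold no zero-point energy, and a hydrogen moves in this step. Barriers count from the first minimum, in gas-phase electronic energy. I write down a 26.1 kcal/mol barrier. The start is one located arrangement of the partners, in one conformer, which need not be the lowest. The second minimum sits 12.0 kcal/mol above the first. I also note a return barrier of 14.1 kcal/mol.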